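`C[c:6]1[n:9][n:4](C(F)(F)F)[c:1](=O)[o:8]1`

As drawn, a methyl group sits on C6, a trifluoromethyl group sits on N4, and C1 carries a carbonyl oxygen outside the ring: `C[c:6]1[n:9][n:4](C(F)(F)F)[c:1](=O)[o:8]1>>C[C:6]#[N+:9][N-:4]C(F)(F)F.O=[C:1]=[O:8]`. The starting molecule is a neutral five-membered ring of two carbons, two nitrogens and one oxygen. Round the ring, C6 is joined to N9, N9 to N4, N4 to C1, C1 to O8 and O8 back to C6, and neither N9 nor O8 bears a group. No partner comes in: a single molecule gives two. The ring comes apart at two places, as C6-O8 breaks and N4-C1 breaks. The piece made of C1, O8 and the carbonyl oxygen leaves as carbon dioxide, and C1-O8 rises to a double bond, so C1 now bears two double bonds to oxygen. The other product is an open chain with two formal charges: C6 and N9 now share a triple bond, N9 carries the positive charge and N4 the negative one. 33 reactions that we have computed ourselves make up a card (a summary in numbers, counted over reactions of one class) of this reaction's class: each is, as drawn, a loss of carbon dioxide from a 1,3,4-oxadiazol-2(3H)-one to a nitrile imine; without exception they start from a 1,3,4-oxadiazol-2(3H)-one with a methyl, phenyl or pentafluorophenyl group at position 5 and a carbon-bound group on the nitrogen at position 3. All energies here are electronic, at ωB97M-V/def2-TZVP//B3LYP-D3(BJ)/def2-SVP in the gas phase, and a barrier is measured from the minimum at the reactant end of the path. On the card the middle eight tenths of the barriers run from 57.3 kcal/mol to 60.1 kcal/mol, around a median of 59.2 kcal/mol. Estimating each member by the median of all the others gives a mean absolute error of 0.9 kcal/mol, and 88% of the members come out within two kcal/mol. For this reaction the estimate, the median of the other members, is 59.2 kcal/mol. The calculation on this reaction itself puts the barrier at 54.4 kcal/mol. The range of eight in ten of the card's barriers has this one under its lower end. By 4.8 kcal/mol the estimate is too high: a miss larger than the card's mean error, 0.9 kcal/mol. At the saddle point, in eight of ten of the card's reactions C6-O8 measures between 2.27 Å and 2.46 Å; the card's estimate is 2.30 Å, the calculated length 2.17 Å; in eight of ten of the card's reactions N4-C1 measures between 1.66 Å and 1.78 Å; the card's estimate is 1.76 Å, the calculated length 1.87 Å.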